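Look at the drawing: `c1c2c(ccc1)nc(n2-c1[c:3]([O-:2])cc(cc1)N)N.[CH3:1][Br:5]>>[CH3:1][O:2][c:3]1cc(ccc1-n1c(N)nc2c1cccc2)N.[Br-:5]`. On the left, O2 carries the negative charge and sits on the ring carbon C3. One neighbour of C3 bears the ring nitrogen of a fused two-ring unit with an amino group of its own. The other neighbour bears only hydrogen, and the next carbon round the ring bears a second amino group. In the other reactant, C1 is a methyl carbon bonded to Br5. What has to change? O2-C1 forms and C1-Br5 breaks, which leaves bromide. What happens here is a halide displacement at carbon by an aryloxide.

Now two questions. How high is the barrier of this step? And when one saddle point can be quoted with several correct numbers, which number are you being given? Before any number, one convention: the measure is gas-phase electronic energy, from the separate molecules, unless noted. Both energies and geometries were obtained with a neural network potential, OrbMol v2.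

So how high? The calculation gives the step a barrier that comes to 5.6 kcal/mol in electronic energy above the separated molecules. The path was followed from a single initial conformer.

Next, the kind of energy. What are low modes after Grimme? That treatment places each vibration between an oscillator and a free rotor, and the softer the vibration, the closer it comes to the rotor. What happens to your number on this move? On the scale of free energy (low modes treated after Grimme, 298 K, 1 atm), the barrier counted from the separate molecules lies 12.0 kcal/mol above its value in electronic energy. For the step, you now have a barrier that comes to 17.6 kcal/mol in free energy above the isolated molecules.

Finally, from where is the barrier counted? You have two partners, so two counts are open. The electronic barrier is 8.2 kcal/mol higher from the two partners' complex than from the isolated molecules. Written out, this step has a barrier that comes to 13.8 kcal/mol in electronic energy above the complex of the two partners. Turn once more to free energy, and the step shows a barrier that comes to 15.8 kcal/mol in free energy above the complex of both partners. The potential approximates ωB97M-V with def2-TZVPD.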